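`FC(F)(F)[C:4]([CH:8]=[CH2:6])=[O:2].C1CO[CH:1]=[CH:9]C1`

Look at the ring of atoms in which the bonds change: O2, C4, C8, C6, C9 and C1, six reacting atoms that form a ring at the saddle point, in the endo shape. Where do they come from? Four of them belong to `FC(F)(F)[C:4]([CH:8]=[CH2:6])=[O:2]`, where O2 is doubly bonded to C4, the carbon that bears the trifluoromethyl group, and C8 is doubly bonded to the methylene end C6. The other two, C1 and C9, are the double bond of `C1CO[CH:1]=[CH:9]C1`, and C1 is the carbon next to the ring oxygen.

Now read the product, `FC(F)(F)[C:4]1=[CH:8][CH2:6][C@H:9]2CCCO[C@H:1]2[O:2]1`. Two bonds are new: C6-C9 forms, and O2-C1 forms. Around them the pattern of double bonds is redrawn. C6-C8 drops to a single bond, C4-O2 drops to a single bond, C9-C1 drops to a single bond, and C8-C4 rises to a double bond. You get two fused rings that share C1 and C9.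

How high is the saddle point, and how does that height depend on the level you name with it? You need a convention here: energies are given in electronic energy at B3LYP-D3(BJ)/def2-SVP in the gas phase, unless something else is named, and a barrier is counted from the separated molecules. The geometries were optimised at B3LYP-D3(BJ)/def2-SVP, and for them the calculation finds a barrier of 9.6 kcal/mol in electronic energy above the separated molecules at B3LYP-D3(BJ)/def2-SVP in the gas phase. On the product side you have a reaction energy of -37.4 kcal/mol in electronic energy between the separate, relaxed molecules of the two sides at B3LYP-D3(BJ)/def2-SVP in the gas phase.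

What do you get with the dispersion term left out? A single point on each of these structures yields a barrier of 17.8 kcal/mol in electronic energy above the separated molecules at B3LYP/def2-SVP//B3LYP-D3(BJ)/def2-SVP in the gas phase. Its companion is a reaction energy of -29.8 kcal/mol in electronic energy between the separate, relaxed molecules of the two sides at B3LYP/def2-SVP//B3LYP-D3(BJ)/def2-SVP in the gas phase. As for the term itself, at B3LYP-D3(BJ)/def2-SVP, in electronic energy, the D3(BJ) dispersion term lowers the barrier, counted from the separated molecules, by 8.2 kcal/mol.

And with the dispersion term kept but the other basis set? Here the computed values are a barrier of 9.3 kcal/mol in electronic energy above the separated molecules at B3LYP-D3(BJ)/6-31G(d)//B3LYP-D3(BJ)/def2-SVP in the gas phase and a reaction energy of -36.8 kcal/mol in electronic energy between the separate, relaxed molecules of the two sides at B3LYP-D3(BJ)/6-31G(d)//B3LYP-D3(BJ)/def2-SVP in the gas phase. How large is that shift? Going from B3LYP-D3(BJ)/def2-SVP to B3LYP-D3(BJ)/6-31G(d)//B3LYP-D3(BJ)/def2-SVP, in electronic energy in the gas phase, moves the barrier, counted from the separated molecules, by 0.3 kcal/mol, which counts as about the same.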